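The groups at the reacting atoms can be read straight off the drawing: `C1CC[CH:5]=[C:1]([CH:3]=[CH2:7])C1.c1ccc([CH:2]=[S:9])cc1>>c1ccc([C@@H:2]2[C@@H:5]3CCCC[C:1]3=[CH:3][CH2:7][S:9]2)cc1`. As drawn, from left to right, this step is a hetero-Diels-Alder reaction of a diene with a thiocarbonyl compound. The diene `[CH2:7]=[CH:3][C:1]1=[CH:5]CCCC1` is vinylcyclohexene: a six-membered carbocycle with a double bond in the ring, between C5 and C1, and a vinyl group on C1. C3 is the vinyl carbon bonded to C1, and C7 is the methylene end of that vinyl group. C5 carries one hydrogen and a ring methylene group, while C1 carries no hydrogen. The partner `[S:9]=[CH:2]c1ccccc1` is thiobenzaldehyde: C2 carries a phenyl group and one hydrogen and is double-bonded to S9, which has no other substituent. The product `[CH:3]1=[C:1]2CCCC[C@H:5]2[C@@H:2](c2ccccc2)[S:9][CH2:7]1` holds a new six-membered ring, made up of C2, C5, C1, C3, C7 and S9, with one sulfur in it. This ring shares the C5-C1 bond with the carbocycle of the diene, giving a fused bicycle. Two bonds form: C5-C2 joins the ring carbon of the diene to the phenyl-bearing carbon, and C7-S9 joins the methylene end to sulfur. C5-C1 drops to a single bond, C3-C7 drops to a single bond, and C2-S9 drops to a single bond. C1-C3 rises to a double bond, which stands in the new ring, with C1 as a ring-fusion carbon. In the product, C2 holds phenyl, hydrogen, C5 and S9, and C5 holds hydrogen, C2, C1 and a ring methylene group; both are drawn as stereocentres. S9 is a ring sulfide between C2 and C7.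

The energies are electronic, in the gas phase; each reaction energy is taken between the separate, relaxed molecules of the two sides; both levels are run on one set of geometries, from B3LYP-D3(BJ)/def2-SVP. This step's reaction energy is -22.9 kcal/mol at B3LYP/def2-SVP and -34.3 kcal/mol at B3LYP-D3(BJ)/def2-SVP; the shift is -11.4 kcal/mol. Over 160 counted steps of this class, shifts run from -14.2 kcal/mol to -7.9 kcal/mol in eight cases of ten, with a median of -11.5 kcal/mol; among those counted, this step lies inside that span. For a further step in this class, its reaction energy at B3LYP/def2-SVP less 11.5 kcal/mol stands for the one at B3LYP-D3(BJ)/def2-SVP; 3.6 kcal/mol is the margin, that span's farthest reach from its median; that margin is on the change of level alone. This step by the rule: -22.9 kcal/mol less 11.5 kcal/mol comes to -34.4 kcal/mol; the calculation at B3LYP-D3(BJ)/def2-SVP has -34.3 kcal/mol; the difference, 0.1 kcal/mol, is inside the margin; the rule aside, 11.4 kcal/mol separates the value at B3LYP/def2-SVP from the value at B3LYP-D3(BJ)/def2-SVP.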